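Take the reaction as drawn, `[CH:5]#[CH:7].FC(F)O[BH:4]OC(F)F>>FC(F)O[B:4](OC(F)F)[CH:5]=[CH2:7]`, and look with me at what sits on the reacting atoms. What do you find on boron? B4 carries H4 and two difluoromethoxy groups, each bound to boron through its oxygen, which gives B4 three neighbours in all. And on the other partner? In acetylene, `[CH:5]#[CH:7]`, C5 and C7 are joined by a triple bond, and each of these carbons bears one hydrogen. The step drawn here, read from left to right, is a hydroboration of an alkyne by a free monomeric borane, boron and hydrogen adding to one side over four centres.

Which bonds must you change to get from left to right? Two bonds form and one breaks. C5-B4 forms, and this joins the boron to one carbon of the alkyne. Where does H4 go? B4-H4 breaks, and C7-H4 forms, which places that hydrogen on the other carbon. Now read the product, `[CH2:7]=[CH:5][B:4](OC(F)F)OC(F)F`: C5 and C7 are joined by a double bond, C5 bears the boron and its own hydrogen, and C7 bears two hydrogens, the former H4 and its own. On geometries from B3LYP-D3(BJ)/def2-SVP throughout: electronic energies in the gas phase, with barriers from the separated molecules. +3.0 kcal/mol: by so much this step's barrier moves from B3LYP-D3(BJ)/def2-SVP, 18.4 kcal/mol, to ωB97M-V/def2-TZVP, 21.4 kcal/mol. In its class, 67 steps computed alike, the same change comes to +1.5 kcal/mol in the median and to between +1.0 kcal/mol and +2.9 kcal/mol in eight of ten: this step lies over the upper end of that span. Take the barrier at B3LYP-D3(BJ)/def2-SVP of a next step computed alike and add the median of its class; the barrier at ωB97M-V/def2-TZVP should lie within 1.4 kcal/mol of that: it held in eight of ten or more of these steps. Taken as it is, this step's barrier at B3LYP-D3(BJ)/def2-SVP misses the one at ωB97M-V/def2-TZVP by 3.0 kcal/mol; with the median added the sum reads 19.9 kcal/mol and misses by 1.5 kcal/mol: outside the allowance. This step is one of the 67 steps counted.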